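Looking at the two structures on the board, the forecaster thought at once of a six-centred ring closure in a single step. Let us put the reaction up so that we all read the same labels: `Cl/[CH:1]=[CH:2]/[CH:9]=[CH2:5].CC(=O)[C:7](C)=[CH2:8]>>CC(=O)[C@:7]1(C)[CH2:5][CH:9]=[CH:2][C@H:1](Cl)[CH2:8]1`. To fix names, partner A is `[CH2:5]=[CH:9]/[CH:2]=[CH:1]/Cl`, which bears C1, C2, C5 and C9, and partner B is `[CH2:8]=[C:7](C)C(C)=O`, which bears C7 and C8.

What can we read off the drawing? C1 carries the chlorine and C5 is an unsubstituted methylene end. On the other molecule C7 carries both a methyl group and the acetyl group, and C8 is a methylene end. C5-C7 forms and C1-C8 forms, and the product is a six-membered ring in which C7 has four carbon neighbours. C9-C2 rises to a double bond. C5-C9 drops to a single bond, C2-C1 drops to a single bond, and C7-C8 drops to a single bond. The path we are looking at is the endo one, with the acetyl carbonyl s-cis to the C7-C8 double bond.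

Now the forecaster's chain of thought, briefly. The forecaster reasoned that chlorine on C1 would make C5 the reactive end of its molecule, and that the acetyl group would make C8 the reactive end of the other. It reasoned that these two ends would like to bond to each other, and that in this pairing they would be kept apart. The forecaster expected C5 to have the harder task, since it would have to reach the carbon that already bears two groups. From that it expected an uneven saddle point, with the C1-C8 contact guessed tighter than the C5-C7 contact. The forecaster argued that the mismatch would take away part of the electronic help, so that the barrier should lie above that of an unsubstituted parent pair. The forecaster judged that both new bonds would still be long against their final lengths, and that the ring would already be organised, so it guessed a central transition state.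

We turn to the optimised saddle point, where the reacting atoms form a ring of six atoms, and we start with the bond to the substituted carbon. The calculation finds a C5-C7 distance of 2.45 Å at the transition state. The forecast of 2.48 Å for C5-C7 was 0.03 Å too long, which counts as a hit. For the other contact the same structure has a C1-C8 distance of 2.10 Å. On that distance, the forecast of 2.15 Å for C1-C8 was 0.05 Å too long, which counts as a hit.

Next we need the height of this point, and a convention for it: what follows is electronic energy at ωB97M-V/def2-TZVP on geometries from B3LYP-D3(BJ)/def2-SVP in the gas phase wherever nothing else is named, with each barrier counted from the separated molecules. In the calculation the climb comes out as a barrier in electronic energy above the separated molecules at ωB97M-V/def2-TZVP//B3LYP-D3(BJ)/def2-SVP in the gas phase that comes to 19.6 kcal/mol. As to the barrier, the blind forecast of 21.0 kcal/mol for the barrier in electronic energy above the separated molecules at ωB97M-V/def2-TZVP//B3LYP-D3(BJ)/def2-SVP in the gas phase was 1.4 kcal/mol too high, which counts as a hit.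

What remains is where along the way the saddle point sits, and for that we look at how much of each bond is there. A word on definitions: the bond orders are of Wiberg's kind, in the IAO basis and the charges are IAO charges, at B3LYP-D3(BJ)/def2-SVP. Bond by bond, C5-C7 has made 26% of its change in bond order at the transition state, and C1-C8 has made 44% of its change in bond order. We also note that on average the two forming bonds stand at 35% of their change in bond order. The blind forecast that the transition state would be central does not hold: the transition state is early.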